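`C[C:1]1=[N+:6]([O-:7])CCC1.FC(F)(F)OC[C:8]#[CH:4]`

Look at five atoms with me: C1, N6, O7, C8 and C4, the ring that the reacting atoms form at the saddle point. Here is the step as drawn: `C[C:1]1=[N+:6]([O-:7])CCC1.FC(F)(F)OC[C:8]#[CH:4]>>C[C@@:1]12CCC[N:6]1[O:7][C:8](COC(F)(F)F)=[CH:4]2`. As drawn, from left to right, this step is a 1,3-dipolar cycloaddition of a nitrone to an alkyne.

What can you read off the left-hand side? C1 carries the methyl group and is double-bonded to N6, which bears the positive charge. O7 sits on N6 and bears the negative charge. In the other molecule, C8 and C4 are joined by a triple bond. C4 carries a hydrogen, and C8 carries a methylene group linked through oxygen to the trifluoromethyl group.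

Now the right-hand side. Which bonds are new? C1-C4 forms, and O7-C8 forms. C1-N6 drops to a single bond, and C4-C8, drawn triple on the left, is drawn double on the right.

Where do the structures come from? The saddle point and the minima on both sides were optimised at B3LYP-D3(BJ)/def2-SVP in the gas phase, and every other level you meet here is a single point on those structures. Two questions are open. How high is the barrier at each level, and how far apart do the levels put it?

For the energies, take this convention: what follows is electronic energy at B3LYP-D3(BJ)/def2-SVP in the gas phase, with each barrier counted from the complex of the two partners, wherever nothing else is named.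

Let us take the shifts one at a time. What happens if you keep the functional and swap the basis set? From B3LYP-D3(BJ)/def2-SVP to B3LYP-D3(BJ)/6-31G(d)//B3LYP-D3(BJ)/def2-SVP the barrier, counted from the complex of the two partners, moves by 0.7 kcal/mol: the two values count as about the same; both barriers are in electronic energy in the gas phase. And if you stay with that new basis set and swap the functional? From B3LYP-D3(BJ)/def2-SVP to M06-2X/6-31G(d)//B3LYP-D3(BJ)/def2-SVP the barrier, counted from the complex of the two partners, rises by 1.5 kcal/mol; both barriers are in electronic energy in the gas phase. What about a third functional on the original basis set? From B3LYP-D3(BJ)/def2-SVP to ωB97X-D/def2-SVP//B3LYP-D3(BJ)/def2-SVP the barrier, counted from the complex of the two partners, rises by 2.0 kcal/mol; both barriers are in electronic energy in the gas phase.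

So what are the barriers themselves? Begin with the level of the geometry, where the calculation gives a barrier that comes to 15.0 kcal/mol in electronic energy above the complex of the two partners at B3LYP-D3(BJ)/def2-SVP in the gas phase. Next comes a barrier that comes to 14.3 kcal/mol in electronic energy above the complex of the two partners at B3LYP-D3(BJ)/6-31G(d)//B3LYP-D3(BJ)/def2-SVP in the gas phase. Then you have a barrier that comes to 16.5 kcal/mol in electronic energy above the complex of the two partners at M06-2X/6-31G(d)//B3LYP-D3(BJ)/def2-SVP in the gas phase. The sequence closes with a barrier that comes to 17.0 kcal/mol in electronic energy above the complex of the two partners at ωB97X-D/def2-SVP//B3LYP-D3(BJ)/def2-SVP in the gas phase.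

What about the two ends of the path? Go through the levels in the same order, and you start with a reaction energy of -39.1 kcal/mol in electronic energy between the minima at the two ends of the path at B3LYP-D3(BJ)/def2-SVP in the gas phase. Second stands a reaction energy of -41.0 kcal/mol in electronic energy between the minima at the two ends of the path at B3LYP-D3(BJ)/6-31G(d)//B3LYP-D3(BJ)/def2-SVP in the gas phase. Third you meet a reaction energy of -45.8 kcal/mol in electronic energy between the minima at the two ends of the path at M06-2X/6-31G(d)//B3LYP-D3(BJ)/def2-SVP in the gas phase. Last of all comes a reaction energy of -44.7 kcal/mol in electronic energy between the minima at the two ends of the path at ωB97X-D/def2-SVP//B3LYP-D3(BJ)/def2-SVP in the gas phase.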